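`c1ccc([N+:9](=[CH2:5])[O-:6])cc1.O=C1OC[CH:4]=[CH:8]1>>O=C1OC[C@H:4]2[CH2:5][N:9](c3ccccc3)[O:6][C@@H:8]12`

`CC[N+:9](=[CH2:5])[O-:6].O=C1OC[CH:4]=[CH:8]1>>CC[N:9]1[CH2:5][C@H:4]2COC(=O)[C@H:8]2[O:6]1`

The two reactions shown share their class: either one, taken from left to right as drawn, is a 1,3-dipolar cycloaddition of a nitrone to an alkene.

Only one thing differs between the two drawings: the phenyl member has a phenyl ring on N9 where the ethyl member has an ethyl group. Left-hand side, in each member: two molecules. One is the nitrone, with C5 a methylene end double-bonded to N9, N9 single-bonded to O6, a formal positive charge on N9 and a formal negative charge on O6. The other is the alkene partner, a ring of five atoms that holds a ring oxygen and a carbonyl carbon, with the double bond C4-C8 in it. C8 is the alkene carbon bonded to the carbonyl carbon; C4 is the one bonded to the ring's methylene carbon. Right-hand side, in each member: one molecule with two fused rings. Two bonds are new, C5-C4 and O6-C8. C5-N9 drops to a single bond, C4-C8 drops to a single bond, and the formal charges on N9 and O6 are gone. The new ring has five atoms, C4, C5, N9, O6 and C8, and it shares C4-C8 with the lactone ring. Now the group that is changed. On the left-hand side it sits directly on N9, an atom whose bond to C5 changes. On the right-hand side it is on N9 again, now a ring atom between C5 and O6, and those two carry the new bonds.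

Both reaction energies are defined alike: the difference between the separate, relaxed molecules of the two sides, with the left-hand side subtracted; the four numbers rest on the structures optimised in the gas phase; neither the kind of energy nor the level changes: each number is an electronic reaction energy at B3LYP-D3(BJ)/def2-SVP; two reaction energies within 1.0 kcal/mol of each other are too close to call; otherwise the more negative one is named as the lower.

In the gas phase the reaction energy of the phenyl member is -31.8 kcal/mol and that of the ethyl member -26.6 kcal/mol: the phenyl member is lower in reaction energy by 5.2 kcal/mol.

The reaction energies in a conductor-like polarizable continuum model of acetonitrile are -28.5 kcal/mol (the phenyl member) and -22.7 kcal/mol (the ethyl member); the difference comes to 5.8 kcal/mol, and the lower value belongs to the phenyl member.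

The difference, the ethyl member's reaction energy less the phenyl member's, is what a formal exchange would cost or give: the ethyl member's reaction forwards together with the phenyl member's backwards.

The phenyl member's reaction energy shifts by +3.3 kcal/mol between the gas phase and the conductor-like model of acetonitrile; the ethyl member's shifts by +3.9 kcal/mol; the difference reads +5.2 kcal/mol in the gas phase and +5.8 kcal/mol in the conductor-like model of acetonitrile and so changes by 0.6 kcal/mol.

For this class the count runs over 286 pairs, which draw on 353 reactions: signs aside, the median is 3.9 kcal/mol for a reaction energy's shift and 0.7 kcal/mol for a difference's change, and 1.4 kcal/mol bounds the change in eight pairs out of ten; ranking is possible in the gas phase for 195 pairs: in the conductor-like model of acetonitrile the ranking comes out the same in 161, opposite in none, too close to call in 34; that count includes this pair.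

For a pair of the class that was not counted, the difference in the conductor-like model of acetonitrile can be put equal to the one in the gas phase, a rule that is off by 1.4 kcal/mol or less eight times out of ten; of the 195 ranked pairs the ranking survives in 161; for a single reaction energy the median shift is 3.9 kcal/mol, two times the difference's 0.7 kcal/mol or more; the counts compare one setting with the other and give no verdict on the continuum model.

Held against that rule, this pair's difference changes by 0.6 kcal/mol, within the rule's 1.4 kcal/mol; the ranking is the same both times: the phenyl member lies lower in the gas phase and in the conductor-like model of acetonitrile.

How often such an estimate holds was counted on some computed cases of the class; for further cases it may hold less often.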